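`CC(=O)/[CH:4]=[N+:5](/C)[O-:3].[CH:6]#[CH:9]>>CC(=O)[C@@H:4]1[N:5](C)[O:3][CH:9]=[CH:6]1`

`C/[N+:5]([O-:3])=[CH:4]/c1cccc(C#N)c1.[CH:6]#[CH:9]>>C[N:5]1[O:3][CH:9]=[CH:6][C@@H:4]1c1cccc(C#N)c1`

The two reactions drawn here belong to one class: read from left to right, each is a 1,3-dipolar cycloaddition of a nitrone to an alkyne.

The single change between the two structures is the group on C4: the acetyl member carries an acetyl group there, and the 3-cyanophenyl member carries a benzene ring with a cyano group at the meta position. The rest of the drawing is shared. In each nitrone, O3 is bonded to N5, and N5 is double-bonded to C4; N5 holds a methyl group and a formal positive charge, O3 holds a formal negative charge, and C4 holds one hydrogen. The partner in both reactions is acetylene, with C6 and C9 joined by a triple bond. Two bonds form: C4-C6 and O3-C9. No bond breaks. C4-N5 drops to a single bond, and C6-C9 is drawn as a double bond in the product. The changed group sits directly on a reacting atom: C4 is one of the two nitrone atoms that takes a new bond. Each product is a neutral five-membered ring running N5, O3, C9, C6, C4 and back to N5. N5 keeps its methyl group, the ring double bond lies between C6 and C9, and C4 holds the acetyl group in the acetyl member's product and the 3-cyanophenyl group in the 3-cyanophenyl member's product.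

The zero of both barriers is the separated molecules; the kind of energy and the medium stay the same throughout: electronic energy, in the gas phase; each structure is the one optimised at B3LYP-D3(BJ)/def2-SVP, whatever the level of its energy; two barriers that lie 1.0 kcal/mol or less apart count as too close to call.

At B3LYP-D3(BJ)/def2-SVP the barrier is 8.6 kcal/mol for the acetyl member and 11.4 kcal/mol for the 3-cyanophenyl member; the acetyl member's is the lower by 2.8 kcal/mol.

The acetyl member's barrier stands at 12.3 kcal/mol and the 3-cyanophenyl member's at 15.8 kcal/mol at B3LYP-D3(BJ)/def2-TZVP: the two lie 3.5 kcal/mol apart, and the acetyl member has the lower barrier.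

The barriers move by +3.7 kcal/mol for the acetyl member and by +4.4 kcal/mol for the 3-cyanophenyl member between B3LYP-D3(BJ)/def2-SVP and B3LYP-D3(BJ)/def2-TZVP; the 3-cyanophenyl member's barrier less the acetyl member's makes a gap of +2.8 kcal/mol before the change and of +3.5 kcal/mol after, a move of 0.7 kcal/mol.

Across 438 counted pairs of 420 reactions in this class, a gap moves by 0.4 kcal/mol in the median where a barrier moves by 4.9 kcal/mol (sizes alone), and by 0.8 kcal/mol or less in eight pairs of ten; 285 of the pairs have a gap that is called at B3LYP-D3(BJ)/def2-SVP: at B3LYP-D3(BJ)/def2-TZVP the order is kept in 253 of these, turned round in none and too close to call in 32; the class's count takes in this pair too.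

With a further pair of the class in view, the gap at B3LYP-D3(BJ)/def2-TZVP is usually found within 0.8 kcal/mol of the gap at B3LYP-D3(BJ)/def2-SVP; against a gap's 0.4 kcal/mol, a barrier's own median move is 4.9 kcal/mol: twice as much or more; how true either level is lies outside these numbers.

With 0.7 kcal/mol, the move of this pair's gap lies within the allowance of 0.8 kcal/mol; the pair's order holds: the acetyl member has the lower barrier at B3LYP-D3(BJ)/def2-SVP and at B3LYP-D3(BJ)/def2-TZVP.

How often such an estimate holds was counted on some computed cases of the class; for further cases it may hold less often.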